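As drawn, the reaction is `OCc1c[cH:9][cH:4][cH:3][c:11]1[O:7][CH2:5][CH:1]=[CH2:8]>>OCC1=C[CH:9]=[CH:4][C@H:3]([CH2:8][CH:1]=[CH2:5])[C:11]1=[O:7]`. When the saddle point is reached, which has come furthest in its change of bond order: the bond between the ether oxygen and the allyl methylene carbon, or the bond between the terminal alkene carbon and the unsubstituted ring carbon next to the ether-bearing one?

The starting molecule `OCc1c[cH:9][cH:4][cH:3][c:11]1[O:7][CH2:5][CH:1]=[CH2:8]` is an allyl aryl ether with a hydroxymethyl group on the ring carbon beside the ether position, and `OCC1=C[CH:9]=[CH:4][C@H:3]([CH2:8][CH:1]=[CH2:5])[C:11]1=[O:7]` is a cyclohexadienone that holds the allyl group on a ring carbon bearing one hydrogen. C3-C8 forms and O7-C5 breaks.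

In the order reactant end of the path, transition state, product end, the bonds that change have these Wiberg orders (IAO basis, at B3LYP-D3(BJ)/def2-SVP): C3-C8 0.00, 0.30, 0.94; O7-C5 0.94, 0.23, 0.00; C11-O7 1.03, 1.43, 1.74; C5-C1 1.02, 1.54, 1.97; C3-C11 1.40, 1.19, 0.97; C1-C8 1.97, 1.44, 1.03; C3-C4 1.41, 1.30, 1.03; C4-C9 1.45, 1.55, 1.80. O7-C5 joins the ether oxygen to the allyl methylene carbon, C3-C8 joins the alkene terminus to the ring, and of the bonds that form or break, O7-C5, which breaks, has come furthest at the transition state, 76% of its change in bond order, and C3-C8, which forms, least, 32%. The synchronicity at the transition state is 0.59: it is counted only over the bonds that form or break (C3-C8 and O7-C5), not over those that only change their order, and 1 would mean that all of them have gone through the same share of their change in bond order. The transition state has a single imaginary frequency of 287i cm-1; of the stretching of the two forming and breaking bonds in that mode C3-C8 makes up the largest share, 56%.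

The IAO charges on the labelled atoms, at B3LYP-D3(BJ)/def2-SVP, in e, again at the reactant end of the path, the transition state and the product end: C3 -0.20, -0.15, -0.15; C11 0.19, 0.27, 0.35; O7 -0.34, -0.47, -0.44; C5 -0.04, -0.16, -0.29; C1 -0.14, -0.15, -0.12; C8 -0.28, -0.19, -0.22; C4 -0.13, -0.14, -0.10; C9 -0.16, -0.15, -0.16. O7 is the ether oxygen, which is drawn as the carbonyl oxygen of the dienone, and C5 is the methylene carbon attached to it, which is drawn as the alkene terminus of the product; on the way to the transition state O7 and C5 have become more negative by 0.13 e and 0.12 e: the two largest such shifts among the labelled atoms. Added up over the changing bonds that end at one atom, the Wiberg orders at the reactant end of the path, at the transition state and at the product end come to: O7 (O7-C5 and C11-O7): 1.97, 1.66, 1.74, at the transition state neither lowest nor highest by as much as 0.10; C5 (O7-C5 and C5-C1): 1.96, 1.77, 1.97, lowest at the transition state.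

Six of the labelled atoms form a boat-shaped ring at the transition state, with C4-C9 lying outside that ring. For the passage of the allyl group from O7 to C3 the calculation gives a 42.0 kcal/mol barrier in electronic energy above the reactant at its lowest located minimum at ωB97M-V/def2-TZVP//B3LYP-D3(BJ)/def2-SVP in the gas phase.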